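Notes for later, starting from the drawing. A pyridine ring is attached to a cyclobutene through the pyridine carbon opposite the nitrogen. The reactant `[CH:1]1=[C:7](c2ccncc2)[CH2:8][CH2:4]1` thus holds a four-membered ring of carbons and a six-membered ring with one nitrogen. The cyclobutene carbon that bears the pyridine ring is C7, and C7-C1 is the double bond of the small ring. C1 has one hydrogen and no other group. C4 and C8 are methylene groups, bonded to each other; C4 is also bonded to C1, and C8 to C7. So the pyridine ring stands directly on a reacting atom, and the other three reacting carbons carry hydrogens alone.

The step as drawn: `c1cc([C:7]2=[CH:1][CH2:4][CH2:8]2)ccn1>>c1cc([C:7]([CH:1]=[CH2:4])=[CH2:8])ccn1`.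

Now compare the two sides atom by atom. On the product side the small ring is gone, and an open chain runs C8, C7, C1, C4. The one bond that breaks is C8-C4, and no new bond forms between atoms that were apart. C8-C7 rises to a double bond, C1-C4 rises to a double bond, and C7-C1 drops to a single bond. Every carbon keeps its hydrogens: none on C7, one on C1, two each on C4 and C8. The pyridine ring is drawn the same on both sides and stays attached to C7. The product `[CH2:4]=[CH:1][C:7](=[CH2:8])c1ccncc1` is therefore a diene with the pyridine ring on an inner carbon of the chain, and C8 and C4 are its two methylene ends. Outside the pyridine ring, the drawing has one carbon-carbon double bond on the reactant side and two on the product side.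

What does it cost to pass from the ring to the diene?

Energies are electronic, at B3LYP-D3(BJ)/def2-SVP; the barrier is counted from the minimum at the reactant end of the path; each number in a solvent rests on single points at the gas-phase geometries and is set against the gas phase; 0.5 kcal/mol or less counts as about the same. The calculation gives this ring opening a barrier of 35.5 kcal/mol in the gas phase. For acetonitrile, the conductor-like model lowers the barrier by 0.2 kcal/mol; SMD raises it by 0.7 kcal/mol: the first counts as about the same as in the gas phase. For toluene, the conductor-like model lowers the barrier by 0.1 kcal/mol; SMD raises it by 1.0 kcal/mol: the first counts as about the same as in the gas phase. Between the two solvents in the conductor-like model the barrier differs by 0.1 kcal/mol, which counts as about the same. By charge is meant the IAO charge. The labelled atoms are the four carbons of the cyclobutene ring as drawn, C7, C1, C4 and C8: at them C8-C4 breaks, C8-C7 and C1-C4 rise to double bonds, and C7-C1 drops to a single bond. The labelled atoms bear about as much charge, whatever its sign, at the transition state as at the reactant end of the path. Take 100 steps computed alike whose labelled atoms bear about as much charge, signs aside, at the transition state: acetonitrile in the conductor-like model lowers the barrier in 51 of them, leaves it about the same in 33 and raises it in 16; this step is among the 33 with about the same barrier; in SMD acetonitrile raises this step's barrier.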